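Draw the two partners and look at what sits on the reacting atoms. The nitrone `C[C:1]1=[N+:5]([O-:9])CCC1` has a methyl group on C1, and C1 is double-bonded to N5 inside a five-membered ring. O9 hangs on N5 and carries the negative formal charge, while N5 carries the positive one. The alkene `C/[CH:2]=[CH:7]\[N+](=O)[O-]` has a methyl group on C2 and a nitro group on C7, with the two groups drawn cis across the double bond.

There are two ways to join these molecules. In `C[C:1]1=[N+:5]([O-:9])CCC1.C/[CH:2]=[CH:7]\[N+](=O)[O-]>>C[C@:1]12CCC[N:5]1[O:9][C@@H:2](C)[C@H:7]2[N+](=O)[O-]`, C1-C7 and O9-C2 form, and the nitro-bearing carbon ends up on carbon. In `C[C:1]1=[N+:5]([O-:9])CCC1.C/[CH:2]=[CH:7]\[N+](=O)[O-]>>C[C@@:1]12CCC[N:5]1[O:9][C@@H:7]([N+](=O)[O-])[C@H:2]2C`, C1-C2 and O9-C7 form, and the nitro-bearing carbon ends up on oxygen. Alongside the new bonds, C1-N5 drops to a single bond, and so does the bond between C2 and C7. Each way of joining comes in an endo and an exo version, with different products. That makes four paths from the same two molecules: the endo nitro-bearing carbon at carbon path to `C[C@@H]1ON2CCC[C@]2(C)[C@@H]1[N+](=O)[O-]`, the exo nitro-bearing carbon at oxygen path to `C[C@@H]1[C@H]([N+](=O)[O-])ON2CCC[C@@]12C`, the endo nitro-bearing carbon at oxygen path to `C[C@@H]1[C@H]([N+](=O)[O-])ON2CCC[C@]12C` and the exo nitro-bearing carbon at carbon path to `C[C@H]1ON2CCC[C@]2(C)[C@H]1[N+](=O)[O-]`.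

The forecaster reasoned that the nitro group would polarize the alkene and make C2 the end for the nucleophilic nitrone oxygen. It thought that C7 would pair best with the electrophilic nitrone carbon C1. The forecaster expected that both paths with the nitro-bearing carbon at carbon would have clearly lower barriers than both paths with it at oxygen. It reasoned that an endo nitro group would gain from attraction to the developing positive character of the nitrone. The forecaster expected that endo would stay below exo in each pair.

Energies are given in electronic energy at ωB97M-V/def2-TZVP//B3LYP-D3(BJ)/def2-SVP in the gas phase and a barrier is counted from the separated molecules, unless something else is named. The blind forecast that the barriers would rise in the order the endo nitro-bearing carbon at carbon path, the exo nitro-bearing carbon at carbon path, the endo nitro-bearing carbon at oxygen path and the exo nitro-bearing carbon at oxygen path holds as far as the calculation tells them apart: in rising order of the barrier in electronic energy above the separated molecules at ωB97M-V/def2-TZVP//B3LYP-D3(BJ)/def2-SVP in the gas phase: the endo nitro-bearing carbon at carbon path, 2.4 kcal/mol; the exo nitro-bearing carbon at carbon path, 4.1 kcal/mol; the endo nitro-bearing carbon at oxygen path, 13.3 kcal/mol, and the exo nitro-bearing carbon at oxygen path, 13.8 kcal/mol, about the same.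

Where do the two new bonds stand at the saddle points? Bond orders are Wiberg bond orders in the IAO basis, at B3LYP-D3(BJ)/def2-SVP. One optimised structure has C1-C7 at 2.36 Å and O9-C2 at 1.72 Å at the transition state of the endo nitro-bearing carbon at carbon path, and on average the two forming bonds stand at 44% of their change in bond order. O9-C2 is further along than C1-C7 at the transition state of the endo nitro-bearing carbon at carbon path. The next structure carries C1-C2 at 2.04 Å and O9-C7 at 2.10 Å at the transition state of the exo nitro-bearing carbon at oxygen path, and on average the two forming bonds stand at 41% of their change in bond order. C1-C2 is further along than O9-C7 at the transition state of the exo nitro-bearing carbon at oxygen path. The calculation then has C1-C2 at 2.04 Å and O9-C7 at 2.03 Å at the transition state of the endo nitro-bearing carbon at oxygen path, and on average the two forming bonds stand at 45% of their change in bond order. At the transition state of the endo nitro-bearing carbon at oxygen path, C1-C2 is further along than O9-C7. The remaining structure has C1-C7 at 2.29 Å and O9-C2 at 1.82 Å at the transition state of the exo nitro-bearing carbon at carbon path, and on average the two forming bonds stand at 45% of their change in bond order.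

How evenly do the two bonds form across the four saddle points? In rising order of the synchronicity at the transition state: the endo nitro-bearing carbon at carbon path, 0.61; the exo nitro-bearing carbon at carbon path, 0.75, and the exo nitro-bearing carbon at oxygen path, 0.78, and the endo nitro-bearing carbon at oxygen path, 0.79, about the same, and the transition state is central in all four paths.

Back to the energies, with the two paths that share C1-C7 as a new bond. The endo nitro-bearing carbon at carbon path is favoured over the exo nitro-bearing carbon at carbon path, of the paths computed, and the barrier in electronic energy above the separated molecules at ωB97M-V/def2-TZVP//B3LYP-D3(BJ)/def2-SVP in the gas phase of the exo nitro-bearing carbon at carbon path lies 1.7 kcal/mol above that of the endo nitro-bearing carbon at carbon path. Across the fork, the barrier in electronic energy above the separated molecules at ωB97M-V/def2-TZVP//B3LYP-D3(BJ)/def2-SVP in the gas phase of the endo nitro-bearing carbon at oxygen path lies 10.9 kcal/mol above that of the endo nitro-bearing carbon at carbon path. Likewise, the barrier in electronic energy above the separated molecules at ωB97M-V/def2-TZVP//B3LYP-D3(BJ)/def2-SVP in the gas phase of the exo nitro-bearing carbon at oxygen path lies 11.4 kcal/mol above that of the endo nitro-bearing carbon at carbon path.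

A second set of barriers sits beside these, with a -1.4 kcal/mol barrier in electronic energy above the separated molecules at B3LYP-D3(BJ)/def2-SVP in the gas phase on the endo nitro-bearing carbon at carbon path and a 7.6 kcal/mol barrier in electronic energy above the separated molecules at B3LYP-D3(BJ)/def2-SVP in the gas phase on the exo nitro-bearing carbon at oxygen path. The same set has a 7.0 kcal/mol barrier in electronic energy above the separated molecules at B3LYP-D3(BJ)/def2-SVP in the gas phase on the endo nitro-bearing carbon at oxygen path and a 0.7 kcal/mol barrier in electronic energy above the separated molecules at B3LYP-D3(BJ)/def2-SVP in the gas phase on the exo nitro-bearing carbon at carbon path.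

The calculation also compares the products. In rising order of the reaction energy in electronic energy between the separate, relaxed molecules of the two sides at ωB97M-V/def2-TZVP//B3LYP-D3(BJ)/def2-SVP in the gas phase: the endo nitro-bearing carbon at oxygen path, -33.1 kcal/mol, and the exo nitro-bearing carbon at oxygen path, -32.2 kcal/mol, about the same; the endo nitro-bearing carbon at carbon path, -30.7 kcal/mol, and the exo nitro-bearing carbon at carbon path, -30.4 kcal/mol, about the same.

Does the reaction energy go along with the barrier here?

Among the four paths, in every pair that differs in both, the lower barrier in electronic energy above the separated molecules at ωB97M-V/def2-TZVP//B3LYP-D3(BJ)/def2-SVP in the gas phase goes with the higher reaction energy between the separate, relaxed molecules of the two sides; in one further pair the barrier differs though the reaction energy does not.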